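Start with what sits on the reacting atoms of this pair: `COC(=O)[C:1](C(C)=O)=[N+:4]=[N-:9].FC(F)(F)OC[C:5]#[CH:7]>>COC(=O)[C@@:1]1(C(C)=O)[N:4]=[N:9][C:5](COC(F)(F)F)=[CH:7]1`. Look at C1 in the diazo compound: it carries an ester group and an acetyl group, and it is bonded to N4, which is bonded in turn to the terminal nitrogen N9. Now look at the alkyne: C7 carries a hydrogen, and C5 carries the trifluoromethoxymethyl group. Which bonds must form? C1-C7 forms and N9-C5 forms, so a five-membered ring closes. In that ring, C5-C7 drops from a triple to a double bond, C1-N4 drops to a single bond, and C1 ends up with four bonds to other atoms.

The step drawn here, read from left to right, is a 1,3-dipolar cycloaddition of a diazo compound to an alkyne.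

So how high should the climb be? The forecaster reasoned that the two carbonyl groups on C1 stabilized the dipole by taking negative charge onto their oxygens. It thought that part of that delocalization had to be given up as C1 became tetrahedral, and it expected a raised barrier from this. The forecaster judged the alkyne to be essentially unactivated. And how far down should the step go? The forecaster expected a clear gain from turning the triple bond and the diazo unit into two sigma bonds. It reasoned that the lost conjugation of the diazo compound would take back some of that gain.

Now you need a convention for the energies. The level is ωB97M-V/def2-TZVP//B3LYP-D3(BJ)/def2-SVP in the gas phase, the energies are given in electronic energy and a barrier is counted from the separated molecules, unless something else is named. For the saddle point, the calculation gives a barrier of 20.7 kcal/mol in electronic energy above the separated molecules at ωB97M-V/def2-TZVP//B3LYP-D3(BJ)/def2-SVP in the gas phase. The blind forecast of 23.0 kcal/mol for the barrier in electronic energy above the separated molecules at ωB97M-V/def2-TZVP//B3LYP-D3(BJ)/def2-SVP in the gas phase was 2.3 kcal/mol too high.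

What happens when you change the method? On the geometries optimised at B3LYP-D3(BJ)/def2-SVP, the saddle point's and those of the minima on both sides, the barrier in electronic energy above the separated molecules in the gas phase comes to 16.1 kcal/mol at B3LYP-D3(BJ)/def2-SVP, 20.8 kcal/mol at M06-2X/6-311+G(d,p), 23.1 kcal/mol at M06-2X/def2-TZVP, 15.3 kcal/mol at PBE0-D3(BJ)/def2-SVP and 20.7 kcal/mol at ωB97M-V/def2-TZVP. Now compare each method with the one that made the geometries. In electronic energy in the gas phase, the change from B3LYP-D3(BJ)/def2-SVP to M06-2X/6-311+G(d,p)//B3LYP-D3(BJ)/def2-SVP raises the barrier, counted from the separated molecules, by 4.7 kcal/mol. With the second basis set, in electronic energy in the gas phase, the change from B3LYP-D3(BJ)/def2-SVP to M06-2X/def2-TZVP//B3LYP-D3(BJ)/def2-SVP raises the barrier, counted from the separated molecules, by 7.0 kcal/mol. In electronic energy in the gas phase, the change from B3LYP-D3(BJ)/def2-SVP to PBE0-D3(BJ)/def2-SVP//B3LYP-D3(BJ)/def2-SVP moves the barrier, counted from the separated molecules, by 0.8 kcal/mol: the two values count as about the same.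

And what does a continuum solvent do? You have four models to look at, starting with acetonitrile. The barrier, counted from the separated molecules, rises by 1.8 kcal/mol on the way from the gas phase into a conductor-like polarizable continuum model of acetonitrile, at B3LYP-D3(BJ)/def2-SVP, in electronic energy. The barrier, counted from the separated molecules, moves by 0.5 kcal/mol on the way from the gas phase into the SMD (solvation model based on density) continuum model of acetonitrile, at B3LYP-D3(BJ)/def2-SVP, in electronic energy: the two values count as about the same. Toluene comes next. The barrier, counted from the separated molecules, moves by 1.0 kcal/mol on the way from the gas phase into a conductor-like polarizable continuum model of toluene, at B3LYP-D3(BJ)/def2-SVP, in electronic energy: the two values count as about the same. The barrier, counted from the separated molecules, moves by 0.3 kcal/mol on the way from the gas phase into the SMD (solvation model based on density) continuum model of toluene, at B3LYP-D3(BJ)/def2-SVP, in electronic energy: the two values count as about the same.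

So where does the step lead? The path ends with a -33.0 kcal/mol reaction energy in electronic energy between the minima at the two ends of the path at ωB97M-V/def2-TZVP//B3LYP-D3(BJ)/def2-SVP in the gas phase. The geometry's method gives a -29.0 kcal/mol reaction energy in electronic energy between the minima at the two ends of the path at B3LYP-D3(BJ)/def2-SVP in the gas phase. The separated molecules give a -41.2 kcal/mol reaction energy in electronic energy between the separate, relaxed molecules of the two sides at ωB97M-V/def2-TZVP//B3LYP-D3(BJ)/def2-SVP in the gas phase. The blind forecast of -26.0 kcal/mol for the reaction energy in electronic energy between the separate, relaxed molecules of the two sides at ωB97M-V/def2-TZVP//B3LYP-D3(BJ)/def2-SVP in the gas phase was 15.2 kcal/mol too high.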